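`[H]/N=[CH:9]\[C:6](=[O:4])/[C:7](O)=[C:3](\C)N`

Let us start with what the drawing gives us. C9 is an imine carbon carrying one hydrogen, and it is bonded to the carbonyl carbon C6. C6 has O4 as its oxygen and is also bonded to C7. C7 bears a hydroxyl group and is double-bonded to C3, and C3 carries a methyl group and an amino group.

Here is the step on the board: `[H]/N=[CH:9]\[C:6](=[O:4])/[C:7](O)=[C:3](\C)N>>[H]/N=[CH:9]\[C:3](C)(N)[C:7](O)=[C:6]=[O:4]`.

Reading across, we see C3-C9 form and C6-C9 break, so the imine carbon moves from C6 to C3, across C7. C7-C6 rises to a double bond, and C7-C3 drops to a single bond. C6 ends up doubly bonded to both C7 and O4, and C3 now carries four substituents.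

The saddle point and the minima on both sides are optimised at B3LYP-D3(BJ)/def2-SVP, and every other level we look at is a single point on those geometries. At that saddle point, four of the five labelled atoms form a ring, and C6-O4, a bond that changes only in its computed order, lies outside it.

So what is open? How high is the saddle point above the reactant? What is the reaction energy? And how far do these numbers differ from level to level?

Energies are given in electronic energy at B3LYP-D3(BJ)/def2-SVP in the gas phase, unless something else is named, and a barrier is counted from the minimum at the reactant end of the path. The migration of C9 has to pass a barrier in electronic energy above the minimum at the reactant end of the path at B3LYP-D3(BJ)/def2-SVP in the gas phase that comes to 71.0 kcal/mol. For the step as a whole, we write down a reaction energy in electronic energy between the minima at the two ends of the path at B3LYP-D3(BJ)/def2-SVP in the gas phase that comes to 31.1 kcal/mol.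

We take first the level that keeps the basis set of the optimisation, where the calculation has a barrier in electronic energy above the minimum at the reactant end of the path at B3LYP/def2-SVP//B3LYP-D3(BJ)/def2-SVP in the gas phase that comes to 71.9 kcal/mol. Beside it we write a reaction energy in electronic energy between the minima at the two ends of the path at B3LYP/def2-SVP//B3LYP-D3(BJ)/def2-SVP in the gas phase that comes to 31.8 kcal/mol. Going from B3LYP-D3(BJ)/def2-SVP to B3LYP/def2-SVP//B3LYP-D3(BJ)/def2-SVP, in electronic energy in the gas phase, moves the barrier, counted from the minimum at the reactant end of the path, by 0.8 kcal/mol, which counts as about the same.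

Then come two levels that share one basis set, and the first of the pair has a barrier in electronic energy above the minimum at the reactant end of the path at M06-2X/def2-TZVP//B3LYP-D3(BJ)/def2-SVP in the gas phase that comes to 73.2 kcal/mol. For the two ends of the step, it has a reaction energy in electronic energy between the minima at the two ends of the path at M06-2X/def2-TZVP//B3LYP-D3(BJ)/def2-SVP in the gas phase that comes to 26.7 kcal/mol. Going from B3LYP-D3(BJ)/def2-SVP to M06-2X/def2-TZVP//B3LYP-D3(BJ)/def2-SVP, in electronic energy in the gas phase, raises the barrier, counted from the minimum at the reactant end of the path, by 2.2 kcal/mol.

The second of the pair brings a barrier in electronic energy above the minimum at the reactant end of the path at ωB97M-V/def2-TZVP//B3LYP-D3(BJ)/def2-SVP in the gas phase that comes to 72.2 kcal/mol. Next to that goes a reaction energy in electronic energy between the minima at the two ends of the path at ωB97M-V/def2-TZVP//B3LYP-D3(BJ)/def2-SVP in the gas phase that comes to 25.7 kcal/mol. Going from B3LYP-D3(BJ)/def2-SVP to ωB97M-V/def2-TZVP//B3LYP-D3(BJ)/def2-SVP, in electronic energy in the gas phase, raises the barrier, counted from the minimum at the reactant end of the path, by 1.2 kcal/mol.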